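What sits on the reacting atoms? The diene `C[C:3]1=[CH:1][CH:6]=[CH:4]C1` is a five-membered ring with a methyl group on C3, while its other terminus, C4, carries a hydrogen. A ring methylene joins these two termini. The alkene `O=C/[CH:5]=[CH:7]/Cl` has an aldehyde group on C5 and a chlorine on C7.

What has to be settled before any energy can mean something? C3 and C4 must each find a partner among C5 and C7, and there are two ways to do that. On the ortho paths C3-C5 and C4-C7 form. On the meta paths C3-C7 and C4-C5 form. In every case C1-C6 rises to a double bond and C3-C1, C4-C6 and C5-C7 drop to single bonds. Each pairing can go endo or exo, which makes four paths, and on each of them the reacting atoms form a ring of six atoms at the transition state. One of the four, the endo meta path, is written out here: `C[C:3]1=[CH:1][CH:6]=[CH:4]C1.O=C/[CH:5]=[CH:7]/Cl>>C[C@@:3]12C[C@@H:4]([CH:6]=[CH:1]1)[C@@H:5](C=O)[C@@H:7]2Cl`.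

What would one expect from the structures alone? The forecaster reasoned that the methyl group on C3 would push electron density toward C4. It reasoned that the aldehyde would make C7 the most electron-poor carbon of the alkene. The forecaster expected that C4 with C7 and C3 with C5 would be the favourable match, and that the meta set should lie higher. The forecaster expected that the endo arrangement would gain overlap between the carbonyl carbon and the inner carbons of the diene. It judged that endo transition states should lie below exo ones for each pairing, and that the choice of pairing should make the larger separation. The barriers should then rise from endo ortho through endo meta and exo ortho to exo meta.

The level is ωB97M-V/def2-TZVP//B3LYP-D3(BJ)/def2-SVP in the gas phase and the energies are given in electronic energy, unless something else is named; a barrier is counted from the separated molecules. The blind forecast that the barriers would rise in the order the endo ortho path, the endo meta path, the exo ortho path and the exo meta path holds as far as the calculation tells them apart: in rising order of the barrier in electronic energy above the separated molecules at ωB97M-V/def2-TZVP//B3LYP-D3(BJ)/def2-SVP in the gas phase: the endo ortho path, 12.0 kcal/mol; the exo meta path, 13.3 kcal/mol, and the exo ortho path, 13.4 kcal/mol, and the endo meta path, 13.8 kcal/mol, about the same.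

Which gaps can be named with confidence? The endo ortho path is favoured over the exo meta path, of the paths computed. In numbers, the barrier in electronic energy above the separated molecules at ωB97M-V/def2-TZVP//B3LYP-D3(BJ)/def2-SVP in the gas phase of the endo ortho path lies 1.3 kcal/mol below that of the exo meta path. Set beside the exo ortho path, the barrier in electronic energy above the separated molecules at ωB97M-V/def2-TZVP//B3LYP-D3(BJ)/def2-SVP in the gas phase of the endo ortho path lies 1.4 kcal/mol below that of the exo ortho path. Set beside the endo meta path, the barrier in electronic energy above the separated molecules at ωB97M-V/def2-TZVP//B3LYP-D3(BJ)/def2-SVP in the gas phase of the endo ortho path lies 1.8 kcal/mol below that of the endo meta path.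

Now the transition states themselves. To speak of progress one needs a measure: by bond order is meant the Wiberg bond order in the IAO basis, at B3LYP-D3(BJ)/def2-SVP. Are the two forming bonds equally long on the ortho paths? The optimised structure of the endo form has 2.70 Å for C3-C5 and 1.99 Å for C4-C7 at the transition state of the endo ortho path. At the transition state of the endo ortho path, C4-C7 is further along than C3-C5, and the two forming bonds have made 34% of their change in bond order on average at the transition state of the endo ortho path. The exo form has 2.60 Å for C3-C5 and 2.04 Å for C4-C7 at the transition state of the exo ortho path. At the transition state of the exo ortho path, C4-C7 is further along than C3-C5, and the two forming bonds have made 35% of their change in bond order on average at the transition state of the exo ortho path.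

And the meta paths? The endo form has 2.12 Å for C3-C7 and 2.35 Å for C4-C5 at the transition state of the endo meta path, and the two forming bonds have made 39% of their change in bond order on average. The exo form has 2.11 Å for C3-C7 and 2.39 Å for C4-C5 at the transition state of the exo meta path, and the two forming bonds have made 37% of their change in bond order on average.

How evenly do the two new bonds grow on each path? In rising order of the synchronicity at the transition state: the endo ortho path, 0.52; the exo ortho path, 0.63; the endo meta path, 0.81, and the exo meta path, 0.81, about the same. And where do the saddle points lie between the two sides of the reaction? The transition state is early in all four paths.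

What do the four product sides come to? In rising order of the reaction energy in electronic energy between the separate, relaxed molecules of the two sides at ωB97M-V/def2-TZVP//B3LYP-D3(BJ)/def2-SVP in the gas phase: the exo meta path, -31.1 kcal/mol, and the endo meta path, -30.4 kcal/mol, and the endo ortho path, -30.3 kcal/mol, and the exo ortho path, -30.1 kcal/mol, about the same.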